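A: Which goes further by the saddle point in this step, the bond that forms or the bond that breaks?

B: Draw the step for me.

A: Here it is, from left to right: `COc1cccc(/[CH:4]=[CH:6]/[CH2:5][O:9][C:7](SC)=[S:2])c1>>COc1cccc([C@H:4]([CH:6]=[CH2:5])[S:2][C:7](SC)=[O:9])c1`. The step drawn here, read from left to right, is a [3,3] rearrangement of an O-allylic thiono compound to the S-allylic thiolo compound, drawn as one step.

B: What has to change?

A: S2-C4 forms and O9-C5 breaks. Around them, S2-C7 drops to a single bond, C7-O9 rises to a double bond, C6-C4 drops to a single bond and C5-C6 rises to a double bond.

B: What sits on the reacting atoms?

A: C7 carries the methylthio group besides S2 and O9. C5 is a methylene end joined to O9. C4 carries the benzene ring with its methoxy group, and the ring stays on C4 in the product. C4 and C5 are the two ends of the three-carbon unit, so sulfur arrives at the end opposite the one that oxygen leaves.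

B: What shape do the reacting atoms take at the saddle point, and how long are the two bonds there?

A: They form a ring of six atoms, a boat. The optimised structure has 2.74 Å for S2-C4 and 2.06 Å for O9-C5 at the transition state.

B: Against what at the ends of the path?

A: The path starts with O9-C5 measuring 1.45 Å at the reactant end of the path and finishes with S2-C4 measuring 1.87 Å at the product end of the path.

B: How far has each bond come in bond order?

A: Charges are IAO charges and bond orders are Wiberg bond orders in the IAO basis, at B3LYP-D3(BJ)/def2-SVP. S2-C4 has covered 25% of the way to its product bond order at the transition state, while O9-C5 has covered 66% of the way to its product bond order. Read along the whole path, along the path S2-C4 lags behind O9-C5.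

B: Where between reactant and product does that point lie, and does the path pause anywhere?

A: The two forming and breaking bonds have made 45% of their change in bond order on average at the transition state, and the transition state is central. The path has a single stage.

B: What does the motion at the saddle point look like?

A: The calculation finds a single imaginary frequency of 268i cm-1, and in that mode O9-C5 makes up 83% of the stretching of the two forming and breaking bonds in the imaginary mode.

B: Does O9 take up charge on the way, and does S2?

A: For the oxygen, the path has O9 with a charge of -0.30 e at the reactant end of the path and O9 with a charge of -0.41 e at the transition state. For the sulfur, the pair is S2 with a charge of -0.20 e at the reactant end of the path and S2 with a charge of -0.21 e at the transition state.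

B: How high is the climb, then?

A: Energies are given in free energy (low modes after Grimme, 1 atm) at ωB97M-V/def2-TZVP//B3LYP-D3(BJ)/def2-SVP in the gas phase and a barrier is counted from the reactant at its lowest located minimum, unless something else is named. The calculation gives a barrier that comes to 28.3 kcal/mol above the reactant at its lowest located minimum, in free energy (low modes after Grimme, 1 atm) at ωB97M-V/def2-TZVP//B3LYP-D3(BJ)/def2-SVP in the gas phase.

B: And where does the step end?

A: It ends at a reaction energy of -12.2 kcal/mol between the reactant and the product, each at its lowest located minimum, in free energy (low modes after Grimme, 1 atm) at ωB97M-V/def2-TZVP//B3LYP-D3(BJ)/def2-SVP in the gas phase.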